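Student: When `[H]/N=C\C` and `NNN` couple and give off hydrogen, which bond moves first, and how high is the climb?

Let us start with what the drawings show. In `[H]/N=[CH:1]\C` the reacting carbon C1 carries a methyl group and the hydrogen H1, and it is doubly bonded to a nitrogen that bears a hydrogen of its own. In `N[NH:8]N` the reacting nitrogen N8 is the middle one of three; it carries H8 and has an amino group on either side. The products are `[H]/N=[C:1](\C)[N:8](N)N` and `[H][H]`. Four bonds are involved. C1-N8 forms and H1-H8 forms. C1-H1 breaks and N8-H8 breaks. The four reacting atoms C1, H1, H8 and N8 make up a ring of four atoms at the transition state.

What would one expect from these structures alone? A forecaster who saw no number reasoned that a four-membered exchange of this kind should have poor overlap. It reasoned that neither the methyl group on C1 nor the amino groups on N8 would make things easy, so it expected a high barrier. On the sequence, the forecaster pictured the lone pair of N8 engaging C1 at the outset, which should loosen the hold of C1 on H1. The forecaster thought that H1 would then leave carbon and would meet H8 only at the very end, so that C1-H1 should change before H1-H8. It therefore expected a late transition state. The forecaster also expected a path in two stages, where carbon-nitrogen bond building would be followed by hydrogen transfer and release.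

Now we walk along the computed path. Two conventions are needed for that. For the energies, the level is B3LYP-D3(BJ)/def2-SVP in the gas phase and the energies are given in electronic energy, unless something else is named; a barrier is counted from the complex of the two partners. For the bonds, the bond orders are of Wiberg's kind, in the IAO basis.

The place to look at is the top of the path, where all four bonds of the ring can be inspected side by side: 71% into the stretch of the path in which the bonds change, the electronic energy at B3LYP-D3(BJ)/def2-SVP in the gas phase stands at 61.9 kcal/mol above the complex of the two partners; H1-H8 is 1.39 Å long (bond order 0.20), C1-N8 is 1.53 Å long (0.83), C1-H1 is 1.89 Å long (0.27), N8-H8 is 1.10 Å long (0.64). Where does the saddle point lie on this stretch? The transition state lies at 71% of the stretch of the path in which the bonds change.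

How high is that? The climb comes out as a barrier in electronic energy above the complex of the two partners at B3LYP-D3(BJ)/def2-SVP in the gas phase that comes to 61.9 kcal/mol. On the same geometries, a second functional yields a barrier in electronic energy above the complex of the two partners at ωB97M-V/def2-TZVP//B3LYP-D3(BJ)/def2-SVP in the gas phase that comes to 66.8 kcal/mol. Concerning the height, the blind forecast of 60.0 kcal/mol for the barrier in electronic energy above the complex of the two partners at B3LYP-D3(BJ)/def2-SVP in the gas phase was 1.9 kcal/mol too low, which counts as a hit.

Where on the way between the two ends does the saddle point belong? The blind forecast that the transition state would be late does not hold: judged by how far the bond changes have come, the transition state is central.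

Next comes your question on the sequence. For the carbon-nitrogen bond and the new hydrogen molecule, along the path C1-N8 changes before H1-H8. The same holds against the bond from carbon to its hydrogen: along the path C1-N8 changes before C1-H1. For the pair of bonds that share H1, the blind forecast that C1-H1 would change before H1-H8 along the path has the numbers leaning in its favour: the bond orders at the transition state put C1-H1 ahead, though its lead is not wide enough on every measure for a firm call.

And does the path fall into separate parts? On its shape, the forecast that the path would run in two stages does not hold: the path runs in one stage.

Finally, look at the product end, at the hydrogen molecule and at C1 with its new partner: 100% into the stretch of the path in which the bonds change, the electronic energy at B3LYP-D3(BJ)/def2-SVP in the gas phase stands at 11.3 kcal/mol above the complex of the two partners; H1-H8 is 0.78 Å long (bond order 0.93), C1-N8 is 1.45 Å long (0.99), C1-H1 is 2.59 Å long (0.00), N8-H8 is 1.91 Å long (0.05).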